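The trifluoromethyl member: `Clc1ccc(/[CH:9]=[S+:6]/[O-:2])cc1.FC(F)(F)[C:7]#[CH:8]>>FC(F)(F)[C:7]1=[CH:8][C@H:9](c2ccc(Cl)cc2)[S:6][O:2]1`. The 2-furyl member: `Clc1ccc(/[CH:9]=[S+:6]/[O-:2])cc1.c1coc([C:7]#[CH:8])c1>>Clc1ccc([C@@H:9]2[S:6][O:2][C:7](c3ccco3)=[CH:8]2)cc1`.

Taken from left to right as drawn, the one reaction is a 1,3-dipolar cycloaddition of a sulfine (a thiocarbonyl oxide) to an alkyne and so is the other.

The trifluoromethyl member and the 2-furyl member share their sulfine, `[O-:2]/[S+:6]=[CH:9]/c1ccc(Cl)cc1`: S6 stands between O2 and C9, S6 carries a formal positive charge and O2 a formal negative one, and C9 bears a hydrogen and a chlorophenyl group. Beside it on the left-hand side stands a terminal alkyne with a hydrogen on C8 and a substituent on C7: `[CH:8]#[C:7]C(F)(F)F` in the trifluoromethyl member, `[CH:8]#[C:7]c1ccco1` in the 2-furyl member. The right-hand side of each is one molecule free of formal charges, with a five-membered ring running through C9, S6, O2, C7 and C8: `FC(F)(F)[C:7]1=[CH:8][C@H:9](c2ccc(Cl)cc2)[S:6][O:2]1` and `Clc1ccc([C@H:9]2[CH:8]=[C:7](c3ccco3)[O:2][S:6]2)cc1`. In both members, the new bonds are C9-C8 and O2-C7. C9-S6 drops to a single bond. C8-C7, triple on the left-hand side, is the double bond of the ring on the right-hand side. The one group that differs between the members is the substituent on C7: a trifluoromethyl group, bonded through its carbon, or a 2-furyl group, bonded through the ring carbon next to the furan oxygen. On both sides it sits directly on C7, an atom whose bonds change. On the right-hand side it stands on one end of the new bond O2-C7 and one atom from C8, an end of the new bond C9-C8.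

Neither kind of energy has structures of its own: structures and harmonic frequencies are those of B3LYP-D3(BJ)/def2-SVP; both reaction energies are defined alike: the difference between the separate, relaxed molecules of the two sides, with the left-hand side subtracted; lower means more negative or less positive, and a lower member is named only where the two differ by more than 1.0 kcal/mol; neither the level nor the medium changes: each number is a reaction energy at B3LYP-D3(BJ)/def2-SVP in the gas phase; in the free energies the temperature is 298.15 K and each molecule is an ideal gas at 1 atm; where two molecules become one, the free motion of two is traded for vibration in one, and the entropy so lost puts the reaction energy in free energy above the electronic one. Taken in electronic energy, the reaction energy is -65.6 kcal/mol in the trifluoromethyl member's case and -63.5 kcal/mol in the 2-furyl member's; the two differ by 2.1 kcal/mol, with the trifluoromethyl member the lower. In free energy, -49.0 kcal/mol is computed as the reaction energy of the trifluoromethyl member, -46.3 kcal/mol as that of the 2-furyl member: the trifluoromethyl member is lower in reaction energy by 2.7 kcal/mol. The difference, the 2-furyl member's reaction energy less the trifluoromethyl member's, is itself a reaction energy: that of a formal exchange, the 2-furyl member's reaction run forwards and the trifluoromethyl member's run backwards. The step from electronic energy to free energy changes the reaction energy of the trifluoromethyl member by +16.6 kcal/mol and that of the 2-furyl member by +17.2 kcal/mol; the difference between the two changes by 0.6 kcal/mol, from +2.1 kcal/mol to +2.7 kcal/mol. For 566 pairs from 461 reactions of the class, by size, reaction energies shift by 17.2 kcal/mol in the median and differences change by 0.6 kcal/mol; eight in ten differences change by no more than 1.0 kcal/mol; a lower member can be named in electronic energy in 435 pairs: in free energy the same member is lower in 403, the other in none, and the call is too close in 32; this pair was itself counted. For one more pair from the class, estimate the difference in free energy by the one in electronic energy; eight times out of ten the two lie within 1.0 kcal/mol; of the 435 ranked pairs the ranking survives in 403; the 0.6 kcal/mol of a difference compares with 17.2 kcal/mol for a reaction energy on its own: at least double; whether the harmonic treatment is right in itself, these counts do not say. For this pair the rule is off by 0.6 kcal/mol, a miss within the 1.0 kcal/mol that covers eight pairs in ten; the trifluoromethyl member stays the lower member, in electronic energy and in free energy.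

How often such an estimate holds was counted on some computed cases of the class; for further cases it may hold less often.

Oxidised sulfur needs a larger basis than def2-SVP. B3LYP-D3(BJ)/def2-SVP puts the electronic reaction energies too low: on the same geometries ωB97M-V/def2-TZVP gives -56.2 kcal/mol for the trifluoromethyl member and -54.5 kcal/mol for the 2-furyl member.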